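The forecaster thought first of a swap between two neighbouring carbons. The drawn reaction is `C=[N:4][C@H:5](N)[C:2](C)(O)[OH:8]>>C=[N:4][C@@:2](C)(O)[C@H:5](N)[OH:8]`. In the reactant `C=[N:4][C@H:5](N)[C:2](C)(O)[OH:8]`, N4 is bonded to C5 and the hydroxyl oxygen O8 is bonded to C2. In the product `C=[N:4][C@@:2](C)(O)[C@H:5](N)[OH:8]`, N4 sits on C2 and O8 sits on C5. Four bonds change: C2-N4 forms, C5-O8 forms, C2-O8 breaks and C5-N4 breaks. The four reacting atoms make a ring of four at the saddle point.

The forecaster reasoned that a four-centre arrangement of this kind would be costly, because two strong single bonds would have to stretch at once. It reasoned that the gas phase would offer nothing to steady partial charges. The barrier should therefore be high, in the forecaster's view. The forecaster thought that the substituents would ease things somewhat. It reasoned that the second hydroxyl group on C2 could support positive character there as O8 departs. It reasoned that the amino group on C5 could do the same job as N4 leaves. The forecaster argued that the lone pair of N4 would help the nitrogen to shift. The forecaster concluded that its number for the barrier should sit in the middle of its range and should go no higher.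

On the look of the transition state, the forecaster reasoned that the two migrating atoms are alike enough that neither side should be advantaged. It judged that reactant and product should be of similar stability, so that the transition state would be central. The forecaster expected the forming C2-N4 contact to be a little longer than the breaking C2-O8 contact.

The RGD1 data set gives the saddle point and the energies: electronic energies at B3LYP-D3/TZVP in the gas phase, each side as the set optimised it. Ours, on the set's geometries, are the bond orders (Wiberg, IAO basis) and the IAO charges, at B3LYP-D3(BJ)/def2-SVP. The set assigned the saddle point to this reaction with a trained classifier, and it reports no path followed from it at a DFT level.

The geometry comes before the energies. The four-membered ring at the saddle point shows lengths of 2.41 Å for C2-N4 and 1.98 Å for C5-O8 and 2.23 Å for C2-O8 and 2.06 Å for C5-N4 at the transition state. The two contacts at C2 can be set beside the two at C5. For the forming pair, the bond order of C2-N4 at the transition state, 0.17, is smaller than that of C5-O8, 0.36. For the breaking pair, the bond order of C5-N4 at the transition state, 0.36, is larger than that of C2-O8, 0.17. On how far each bond at C2 has come: C2-N4 stands at 16% of its change in bond order at the transition state, and C2-O8 stands at 85% of its change in bond order. On the bonds at C5: C5-O8 stands at 37% of its change in bond order, and C5-N4 stands at 64% of its change in bond order. Averaged over the ring, the four forming and breaking bonds have made 51% of their change in bond order on average, and the calculation gives a synchronicity of 0.68 at the transition state.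

The charges tell where the electrons sit in that picture. The calculation gives C2 with a charge of 0.41 e at the transition state and O8 with a charge of -0.76 e. On the other side of the ring it gives C5 with a charge of 0.14 e and N4 with a charge of -0.40 e.

Now the energies. For the swap the calculation gives a barrier above the reactant that comes to 80.6 kcal/mol. Between the two sides it gives a 1.0 kcal/mol reaction energy. For the way back it gives a reverse barrier above the product that comes to 79.6 kcal/mol.

That leaves the four items to be checked one by one. On the position of the saddle point: the blind forecast that the transition state would be central holds: the saddle point is central. On the forming bond at C2: the blind forecast of 2.05 Å for C2-N4 at the transition state is 0.36 Å shorter than the calculated value. On the breaking bond at C2: the forecast of 1.95 Å for C2-O8 is 0.28 Å shorter than the calculated value. On the height of the climb: the blind forecast of 45.0 kcal/mol for the barrier lies 35.6 kcal/mol under the calculated value.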